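Look at what sits around the reacting atoms in `Cl[C:3]1=[CH:6]C[CH:4]=[CH:9]1.c1coc(C[CH:5]=[O:2])n1>>Cl[C:3]1=[CH:9][C@@H:4]2C[C@H:6]1[C@H:5](Cc1ncco1)[O:2]2`. The five-membered ring of `Cl[C:3]1=[CH:6]C[CH:4]=[CH:9]1` carries a chlorine on C3, and C3 is bonded to C6, one end of the diene unit. The other end, C4, bears a hydrogen and is bonded to C9, which links it to C3. A methylene group joins C6 and C4 across the ring. The partner `c1coc(C[CH:5]=[O:2])n1` is an aldehyde: C5 bears a hydrogen, is double-bonded to O2, and holds a methylene group leading to a five-membered ring with one oxygen and one nitrogen.

As drawn, from left to right, this step is a hetero-Diels-Alder reaction of a diene with a heterodienophile.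

Two bonds form: C6-C5 and C4-O2. C3-C9 rises to a double bond, C6-C3 drops to a single bond, C9-C4 drops to a single bond, and C5-O2 drops to a single bond. The product `Cl[C:3]1=[CH:9][C@@H:4]2C[C@H:6]1[C@H:5](Cc1ncco1)[O:2]2` has a new six-membered ring running through C6, C5, O2, C4, C9 and C3, with the old methylene group bridging C4 and C6, and the chlorine still on C3.

The saddle point on this path is endo, and there the reacting atoms form a ring of six atoms. It and the minima on both sides were optimised at B3LYP-D3(BJ)/def2-SVP in the gas phase, and every other level here is a single point on those geometries. How far does the barrier of this one saddle point differ from level to level? How high is it at each level, and what does the reaction energy come to?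

Unless the sentence names something else, read every energy as electronic energy at B3LYP-D3(BJ)/def2-SVP in the gas phase and every barrier as measured from the separated molecules.

Start with the shifts. For the first single-point level, in electronic energy in the gas phase, the change from B3LYP-D3(BJ)/def2-SVP to B3LYP/6-31G(d)//B3LYP-D3(BJ)/def2-SVP raises the barrier, counted from the separated molecules, by 9.5 kcal/mol. For the second single-point level, in electronic energy in the gas phase, the change from B3LYP-D3(BJ)/def2-SVP to M06-2X/def2-TZVP//B3LYP-D3(BJ)/def2-SVP raises the barrier, counted from the separated molecules, by 5.0 kcal/mol.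

Now the heights themselves. With the saddle point and the minima on both sides kept as optimised at B3LYP-D3(BJ)/def2-SVP, the barrier in electronic energy above the separated molecules in the gas phase comes to 11.3 kcal/mol at B3LYP-D3(BJ)/def2-SVP, 20.8 kcal/mol at B3LYP/6-31G(d) and 16.3 kcal/mol at M06-2X/def2-TZVP.

Then the product against the starting molecules. The step has a reaction energy of -14.3 kcal/mol at B3LYP-D3(BJ)/def2-SVP in the gas phase, in electronic energy, between the separate, relaxed molecules of the two sides. The calculation also has a reaction energy of -6.0 kcal/mol at B3LYP/6-31G(d)//B3LYP-D3(BJ)/def2-SVP in the gas phase, in electronic energy, between the separate, relaxed molecules of the two sides. Last comes a reaction energy of -15.0 kcal/mol at M06-2X/def2-TZVP//B3LYP-D3(BJ)/def2-SVP in the gas phase, in electronic energy, between the separate, relaxed molecules of the two sides.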